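The reactant `O=[C:8]1C[C@H]2[NH:4][C@H:7]21` holds a four-membered ring that carries a ketone and is fused to a three-membered ring containing nitrogen. The carbonyl carbon C8 bears the oxygen, a methylene group and the ring carbon C7. C7 in turn is bonded to the nitrogen N4, which carries one hydrogen, and to the other ring-fusion carbon. N4 is therefore one atom away from C8, with C7 between them. In the product `O=[C:8]1C[C@H]2[NH+:4]1[CH-:7]2` the acyl carbon has moved from carbon to nitrogen: C8-N4 forms and C8-C7 breaks. As drawn, N4 then carries a formal positive charge and C7 a formal negative charge. The nitrogen stays in the small ring and now also belongs to the four-membered ring, next to the carbonyl group. The whole change reads `O=[C:8]1C[C@H]2[NH:4][C@H:7]21>>O=[C:8]1C[C@H]2[NH+:4]1[CH-:7]2`. At the saddle point the reacting atoms C8, C7 and N4 form a ring of three atoms.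

The saddle point and the minima on both sides were optimised at B3LYP-D3(BJ)/def2-SVP, and the other levels were applied as single points on those geometries. Three questions are open. How high is the climb to this saddle point? Where does the charge-separated product lie against the neutral reactant? By how much does each answer move when the level is changed?

A convention comes ahead of the energies: what follows is electronic energy at B3LYP-D3(BJ)/def2-SVP in the gas phase wherever nothing else is named, with each barrier counted from the minimum at the reactant end of the path. For the climb, with the saddle point and the minima on both sides kept as optimised at B3LYP-D3(BJ)/def2-SVP, the barrier in electronic energy above the minimum at the reactant end of the path in the gas phase comes to 52.5 kcal/mol at M06-2X/def2-TZVP, 52.8 kcal/mol at ωB97M-V/def2-TZVP and 51.7 kcal/mol at B3LYP-D3(BJ)/def2-SVP.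

The reaction energies come next. At the geometry's own level the calculation gives a reaction energy of 44.4 kcal/mol in electronic energy between the minima at the two ends of the path at B3LYP-D3(BJ)/def2-SVP in the gas phase. The first of the single-point levels gives a reaction energy of 47.1 kcal/mol in electronic energy between the minima at the two ends of the path at M06-2X/def2-TZVP//B3LYP-D3(BJ)/def2-SVP in the gas phase. The second gives a reaction energy of 44.7 kcal/mol in electronic energy between the minima at the two ends of the path at ωB97M-V/def2-TZVP//B3LYP-D3(BJ)/def2-SVP in the gas phase.

What remains is the shift of the barrier against the geometry's own level, taken in the same order of levels. According to the calculation, going from B3LYP-D3(BJ)/def2-SVP to M06-2X/def2-TZVP//B3LYP-D3(BJ)/def2-SVP, in electronic energy in the gas phase, moves the barrier, counted from the minimum at the reactant end of the path, by 0.8 kcal/mol, which counts as about the same. For the other functional, going from B3LYP-D3(BJ)/def2-SVP to ωB97M-V/def2-TZVP//B3LYP-D3(BJ)/def2-SVP, in electronic energy in the gas phase, raises the barrier, counted from the minimum at the reactant end of the path, by 1.2 kcal/mol.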